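Bonds to make and break in `[CH:1]#[N+:8][O-:6].CCN(C)[C:9]#[N:7]>>CCN(C)[c:9]1[o:6][n:8][cH:1][n:7]1`: C1-N7 and O6-C9 have to be made, and on the other side C1-N8 and N7-C9 stop being triple bonds. As drawn, from left to right, this step is a 1,3-dipolar cycloaddition of a nitrile oxide to a nitrile.

The nitrile oxide is `[CH:1]#[N+:8][O-:6]`, a chain of three heavy atoms: C1, N8 and O6. C1 carries one hydrogen and its triple bond to N8. N8 holds the formal positive charge and O6 the formal negative charge, and O6 is bonded to N8 alone. The nitrile is `CCN(C)[C:9]#[N:7]`. Its cyano group is C9 triple-bonded to N7, with N7 at the end of the chain and bearing nothing further. On its other side C9 carries an amino nitrogen, and that nitrogen bears one ethyl group and one methyl group. The amino nitrogen and these two groups stay as drawn through the step.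

The ends to keep straight: the carbon end of the three-atom chain, C1, meets the nitrogen end of the cyano group, N7, and the oxygen end of the chain, O6, meets the cyano carbon, C9. Two bonds form, and every atom of both reactants ends up in the one product.

The product `CCN(C)[c:9]1[o:6][n:8][cH:1][n:7]1` has a new five-membered ring, running O6, N8, C1, N7, C9 and back to O6. C1 keeps its hydrogen, C9 keeps its amino group, N7 and N8 carry ring bonds alone, and the formal charges of the nitrile oxide are gone.

On geometries from B3LYP-D3(BJ)/def2-SVP throughout: electronic energies in the gas phase, with barriers from the separated molecules. This step's barrier is 9.5 kcal/mol at B3LYP-D3(BJ)/def2-SVP and 12.2 kcal/mol at B3LYP-D3(BJ)/def2-TZVP: it moves by +2.7 kcal/mol. The class's own record, 63 steps computed alike: a median move of +2.6 kcal/mol, eight of ten from +1.9 kcal/mol to +3.4 kcal/mol: this step lies inside that span. The barrier at B3LYP-D3(BJ)/def2-SVP with the class's median added came within 0.8 kcal/mol of the barrier at B3LYP-D3(BJ)/def2-TZVP in eight of ten or more of these steps: allow for as much on a next step of the class. This step's own sum, 12.1 kcal/mol, misses its barrier at B3LYP-D3(BJ)/def2-TZVP by 0.1 kcal/mol: within the allowance; without the median added the miss is 2.7 kcal/mol; this step is one of the 63 steps counted.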